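What sits on the reacting atoms, before anything is computed? In the methoxy member, drawn as `CO/[CH:3]=[CH:4]/[CH:9]=[CH2:5].O=C1C=CC(=O)[CH:1]=[C:7]1F>>CO[C@H:3]1[CH:4]=[CH:9][CH2:5][C@@:7]2(F)C(=O)C=CC(=O)[C@@H:1]12`, the diene `CO/[CH:3]=[CH:4]/[CH:9]=[CH2:5]` carries a methoxy group on C3. The dienophile `O=C1C=CC(=O)[CH:1]=[C:7]1F` carries fluorine on C7 and hydrogen on C1. The other member keeps this dienophile and has the diene `[CH2:5]=[CH:9]/[CH:4]=[CH:3]/C`, with a methyl group on C3.

Which bonds must change? Two bonds form, C5-C7 and C3-C1, and the product holds a new six-membered ring of C3, C4, C9, C5, C7 and C1. C9-C4 rises to a double bond, while C5-C9, C4-C3 and C7-C1 each drop to a single bond. The one varied group therefore stands directly on an atom of a forming bond.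

What should that swap do to the barrier? The forecaster reasoned that a methoxy group would donate strongly through its oxygen lone pair and raise the diene's highest occupied orbital. A methyl group was thought to donate only weakly. The forecaster judged the dienophile strongly electron-poor with a low-lying acceptor orbital. A smaller gap between those two orbitals should stabilise the transition state. The forecaster expected the lower barrier for the methoxy member and named a size for the difference.

Barriers are counted from the separated molecules; unless something else is named they are given in electronic energy, in the gas phase, at ωB97M-V/def2-TZVP//B3LYP-D3(BJ)/def2-SVP. The blind forecast that the methoxy member would have the lower barrier holds: the barrier in electronic energy above the separated molecules at ωB97M-V/def2-TZVP//B3LYP-D3(BJ)/def2-SVP in the gas phase for the methyl member, 14.1 kcal/mol, is higher than that for the methoxy member, 11.8 kcal/mol. On the size of the difference, the blind forecast of 3.0 kcal/mol for the gap by which the methoxy member would lie below the other, both barriers taken in electronic energy above the separated molecules at ωB97M-V/def2-TZVP//B3LYP-D3(BJ)/def2-SVP in the gas phase, came out 0.7 kcal/mol too large, which counts as a hit. In the calculation, the barrier in electronic energy above the separated molecules at ωB97M-V/def2-TZVP//B3LYP-D3(BJ)/def2-SVP in the gas phase of the methoxy member lies 2.3 kcal/mol below that of the methyl member.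

What do the bonds look like at each transition state? Bond orders are Wiberg bond orders in the IAO basis, at B3LYP-D3(BJ)/def2-SVP. The varied group stands on C3, and the bond to examine is C3-C1. How far has it come? The share of its change in bond order that C3-C1 has made at the transition state of the methoxy member, 22%, is smaller than that at the transition state of the methyl member, 32%. And within the methoxy member, how do its two forming bonds compare? At the transition state of the methoxy member, C3-C1 is less advanced than C5-C7. What of C5-C7 across the pair, and of the mean of the two bonds? The two members are about the same in the mean share of their change in bond order that the two forming bonds have made and the share of its change in bond order that C5-C7 has made, all at the transition state.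

How evenly do the two bonds change? The synchronicity at the transition state of the methyl member, 0.84, is larger than that at the transition state of the methoxy member, 0.65. Where on the path do these saddle points stand? The transition state is early in both members. Where does each step end? The reaction energy in electronic energy between the separate, relaxed molecules of the two sides at ωB97M-V/def2-TZVP//B3LYP-D3(BJ)/def2-SVP in the gas phase for the methyl member, -43.4 kcal/mol, is lower than that for the methoxy member, -41.7 kcal/mol.

One question remains: what do the barriers look like at the level that supplied the geometries? The barrier in electronic energy above the separated molecules at B3LYP-D3(BJ)/def2-SVP in the gas phase for the methyl member, 7.1 kcal/mol, is higher than that for the methoxy member, 4.8 kcal/mol.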